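`Fc1ccc([C:2]#[N+:7][O-:4])cc1.FC(F)(F)[C:8]#[CH:6]>>Fc1ccc(-[c:2]2[n:7][o:4][c:8](C(F)(F)F)[cH:6]2)cc1`

`Fc1ccc([C:2]#[N+:7][O-:4])cc1.C[C:8]#[CH:6]>>C[c:8]1[o:4][n:7][c:2](-c2ccc(F)cc2)[cH:6]1`

As drawn, from left to right, either reaction is a 1,3-dipolar cycloaddition of a nitrile oxide to an alkyne.

Both reactions begin from one and the same nitrile oxide, in which C2 is triple-bonded to N7 and N7 is bonded to O4, with a formal positive charge on N7 and a formal negative charge on O4. C2 also carries a fluorophenyl ring, its fluorine para to C2. The partner in each reaction is a terminal alkyne, with C6 triple-bonded to C8 and a hydrogen on C6. In the trifluoromethyl member and in the methyl member alike, two bonds form: C2-C6 joins the carbon of the nitrile oxide to the alkyne's terminal carbon, and O4-C8 joins the oxygen to the other alkyne carbon. No bond breaks in the drawing; C2-N7 and C6-C8, each triple in a reactant, are drawn as double bonds in the product. The one group that differs stands on C8: a trifluoromethyl group in the trifluoromethyl member, a methyl group in the methyl member. It is attached directly to an atom that forms a new bond. Each product is a neutral isoxazole, a ring of five atoms made up of C2, N7, O4, C8 and C6, with the fluorophenyl ring on C2 and the varied group on C8, the ring carbon next to O4.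

The barriers are given in electronic energy, all of them at B3LYP-D3(BJ)/def2-SVP; either member's barrier starts from the separated molecules; no lower barrier is named where the two lie within 1.0 kcal/mol; one set of geometries, from the gas phase, serves both media. In the gas phase the calculation gives 9.0 kcal/mol for the trifluoromethyl member and 10.6 kcal/mol for the methyl member; between the two lies a gap of 1.6 kcal/mol, the trifluoromethyl member being the lower. In a conductor-like polarizable continuum model of acetonitrile, the trifluoromethyl member has a barrier of 9.6 kcal/mol and the methyl member one of 12.7 kcal/mol, a gap of 3.1 kcal/mol with the trifluoromethyl member as the lower. Set against the gas phase, the conductor-like model of acetonitrile moves the trifluoromethyl member's barrier by +0.6 kcal/mol and the methyl member's by +2.1 kcal/mol; the gap between the two, counted as the methyl member's barrier less the trifluoromethyl member's, changes from +1.6 kcal/mol to +3.1 kcal/mol, by 1.5 kcal/mol. Across 101 counted pairs of 82 reactions in this class, a gap moves by 0.3 kcal/mol in the median where a barrier moves by 2.0 kcal/mol (sizes alone), and by 0.9 kcal/mol or less in eight pairs of ten; the order that is called in the gas phase, in 51 pairs, stands in the conductor-like model of acetonitrile in 43, is turned round in none and is too close to call in 8; this pair is among those counted. When a further pair of the class is taken up, take the gap in the gas phase as the estimate of the gap in the conductor-like model of acetonitrile, usually to within 0.9 kcal/mol; a barrier by itself moves by 2.0 kcal/mol in the median, at least twice as far as a gap (0.3 kcal/mol); these numbers leave aside how near the continuum model comes to the truth. This pair's gap moves by 1.5 kcal/mol, beyond the allowance of 0.9 kcal/mol; the pair's order holds: the trifluoromethyl member has the lower barrier in the gas phase and in the conductor-like model of acetonitrile.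

How often such an estimate holds was counted on some computed cases of the class; for further cases it may hold less often.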